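`COc1ccc([C@@H]2CCc3ccc(O[C@@H]4O[C@H](CO)[C@@H](O)[C@H](O)[C@H]4O)cc3O2)[c:7]c1OC[CH:8]=[CH2:3]`

How high is the barrier when the radical carbon C7 of this aryl ring reaches for C8, the inner alkene carbon of its own allyl group? The step as drawn: `COc1ccc([C@@H]2CCc3ccc(O[C@@H]4O[C@H](CO)[C@@H](O)[C@H](O)[C@H]4O)cc3O2)[c:7]c1OC[CH:8]=[CH2:3]>>COc1ccc([C@@H]2CCc3ccc(O[C@@H]4O[C@H](CO)[C@@H](O)[C@H](O)[C@H]4O)cc3O2)[c:7]2c1OC[C@H:8]2[CH2:3]`. The drawing shows a closure of a five-membered ring by an aryl radical on an allyl group. Read the reactant first. C7 is the ring carbon with the open valence. One neighbour of C7 bears the allyl ether oxygen, and the other bears the fused oxygen ring with the sugar attached. A methoxy group stands on the ring carbon next to the one bearing the allyl ether oxygen. One bond forms, C8-C7, and none breaks. C3-C8 drops to a single bond, and in the product C3 is a methylene end carrying the radical. The new ring holds the ether oxygen and its methylene carbon. How far apart are C7 and C8 at the saddle point, and how much has C3-C8 stretched there? The computation yields a C8-C7 separation of 2.38 Å in the transition structure and a C3-C8 distance of 1.34 Å at the transition state. The same alkene bond shows a C3-C8 length of 1.32 Å at the reactant end of the path and a C3-C8 distance of 1.48 Å at the end of the path. What does that structure cost, and where does the step finish? Both geometries and energies were obtained with OrbMol v2, which is a neural network potential. As for the energies, barriers count from the minimum on the reactant side, as gas-phase free energy (Grimme's treatment of low modes, at 298 K and 1 atm). This step has a 1.7 kcal/mol barrier. It closes with a -32.9 kcal/mol reaction energy from start to end of the path. The path began from a single initial conformer. The potential was built to copy ωB97M-V with def2-TZVPD.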